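What could the forecaster see, and what not? The forecaster saw the structures, the bonds that change, the level and the medium, but it saw no number of any calculation. Read from the drawing, the step is `c1ccc(S[C:1]([CH:5]=[CH2:9])=[CH2:8])cc1.FC[CH:4]=[O:7]>>FC[C@@H:4]1[CH2:8][C:1](Sc2ccccc2)=[CH:5][CH2:9][O:7]1`. The step drawn here, read from left to right, is a hetero-Diels-Alder reaction of a diene with a heterodienophile. Partner A is `[CH2:9]=[CH:5][C:1](=[CH2:8])Sc1ccccc1`, which bears C1, C5, C8 and C9, and partner B is `[O:7]=[CH:4]CF`, which bears C4 and O7.

Partner A carries the phenylthio group on C1. In the product, C8 is bonded to C4 and C9 to O7, so a six-membered ring closes that holds O7, C4, C8, C1, C5 and C9. Two bonds form, C8-C4 and C9-O7. C1-C5 rises to a double bond, and C8-C1, C5-C9 and C4-O7 each drop to a single bond.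

What can be reasoned from this alone? The forecaster reasoned that the sulfur on C1 would be a donor into the diene and would raise electron density at C8. It reasoned that the fluoromethyl group would make C4 the electrophilic end of the aldehyde. The forecaster concluded that C8-C4 should have the best orbital match, while C9-O7 should trail it. The forecaster guessed a length for each, with C9-O7 expected to be the longer. The forecaster argued that a carbonyl would be a poor dienophile. It expected the sulfur and the fluoromethyl group to ease that difficulty, and it guessed a barrier from that balance. The forecaster judged that the transition state would be early and would resemble the reactants. It reasoned that one forming bond would still be long and the carbonyl double bond only partly broken.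

A height means little without its terms, and here unless something else is named, barriers are counted from the separated molecules and given in electronic energy, in the gas phase, at ωB97M-V/def2-TZVP//B3LYP-D3(BJ)/def2-SVP. What separates the two ends of the step in energy? The calculation gives a -31.7 kcal/mol reaction energy between the separate, relaxed molecules of the two sides, in electronic energy at ωB97M-V/def2-TZVP//B3LYP-D3(BJ)/def2-SVP in the gas phase.

What does it cost to reach the saddle point? Two things have to be known, the price of distortion and the return from interaction. The electronic distortion energy of partner B at B3LYP-D3(BJ)/def2-SVP in the gas phase, 15.5 kcal/mol, is smaller than that of partner A, 23.2 kcal/mol. The return is an electronic interaction energy of -28.2 kcal/mol between the two distorted partners at the transition state at B3LYP-D3(BJ)/def2-SVP in the gas phase. The 23.2 kcal/mol of electronic energy to distort partner A, the 15.5 kcal/mol of electronic energy to distort partner B and the electronic interaction energy of -28.2 kcal/mol between them add up to the barrier of 10.5 kcal/mol in electronic energy above the separated molecules at B3LYP-D3(BJ)/def2-SVP in the gas phase. The height in the convention given above is a barrier of 17.8 kcal/mol above the separated molecules, in electronic energy at ωB97M-V/def2-TZVP//B3LYP-D3(BJ)/def2-SVP in the gas phase. The blind forecast of 21.0 kcal/mol for the barrier in electronic energy above the separated molecules at ωB97M-V/def2-TZVP//B3LYP-D3(BJ)/def2-SVP in the gas phase was 3.2 kcal/mol too high.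

Does anything stand between the two ends of the path? The path has a single stage.

Which lengths have to be compared? The finished ring supplies the scale, with a C8-C4 distance of 1.54 Å at the product end of the path and a C9-O7 distance of 1.43 Å. The saddle point has a C8-C4 distance of 1.97 Å at the transition state. The forecast of 2.05 Å for C8-C4 was 0.08 Å too long, which counts as a hit. For the carbon-oxygen contact, the optimised structure has a C9-O7 distance of 2.16 Å. The forecast of 2.55 Å for C9-O7 was 0.39 Å too long.

Which frontier pair lies closer in energy? The gap from the HOMO of partner A to the LUMO of partner B at B3LYP-D3(BJ)/def2-SVP, 4.5 eV, is smaller than the gap from the HOMO of partner B to the LUMO of partner A at B3LYP-D3(BJ)/def2-SVP, 6.5 eV. Does charge move, and how is it counted? Here, bond orders are Wiberg bond orders in the IAO basis and charges are IAO charges, at B3LYP-D3(BJ)/def2-SVP. Between the molecules, partner A has given up 0.25 e of charge at the transition state, and partner B has taken up 0.25 e of charge at the transition state.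

How far have the drawn double bonds given way? Inside partner A there are a bond order of 1.32 for C1-C5 at the transition state, a bond order of 1.35 for C8-C1 and a bond order of 1.57 for C5-C9. In partner B the carbonyl has a bond order of 1.43 for C4-O7. And the forming bonds? The bond order of C8-C4 at the transition state, 0.51, is larger than that of C9-O7, 0.28. C8-C4 stands at 51% of its change in bond order at the transition state, and C9-O7 stands at 29% of its change in bond order. The two forming bonds have made 40% of their change in bond order on average, with a synchronicity of 0.73 at the transition state. As for the place of the saddle point along the path, the blind forecast that the transition state would be early does not hold: the saddle point is central.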